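`CC(=O)[C:9]#[N+:2][N-:3]C.CCOC(=O)[C:1]#[CH:5]`

Trust nothing yet; start with what can be counted. Five atoms make up the ring in which the bonds change: C9, N2, N3, C5 and C1. Read them off the reaction as drawn: `CC(=O)[C:9]#[N+:2][N-:3]C.CCOC(=O)[C:1]#[CH:5]>>CCOC(=O)[c:1]1[c:9](C(C)=O)[n:2][n:3](C)[cH:5]1`. The step drawn here, read from left to right, is a 1,3-dipolar cycloaddition of a nitrile imine to an alkyne.

Check the left partner atom by atom. C9 carries the acetyl group and is joined by a triple bond to N2. N2 bears the positive formal charge. N3, joined to N2, bears the negative formal charge and a methyl group. Now the right partner. C1 carries the ester group and is joined by a triple bond to C5, and C5 bears a hydrogen. The left partner gives the ring three atoms, C9, N2 and N3; the right partner gives it two, C1 and C5.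

Go round the ring of the drawn product and count its bonds: C9-C1, C1-C5, N3-C5, N2-N3 and C9-N2. That makes five, and two of them are new: C9-C1 forms and N3-C5 forms. No atom leaves either partner. The labels need care: C1, and not C5, carries the ester group, so the ester group ends up on the ring atom joined to C9, and C5, with its hydrogen, ends up joined to N3.

A sceptic wants the terms of every number stated. The setting, unless another is named: electronic energy, B3LYP-D3(BJ)/def2-SVP, the gas phase, with a barrier measured from the complex of the two partners. The bond orders are of Wiberg's kind, in the IAO basis.

Take C9 and C1, then N3 and C5: how far apart are they at a point near the opening of the stretch in which the bonds change? Once 2% of the stretch of the path in which the bonds change lies behind, the electronic energy at B3LYP-D3(BJ)/def2-SVP in the gas phase has come to 8.2 kcal/mol above the complex of the two partners; C9-C1 measures 2.63 Å (bond order 0.07), N3-C5 measures 2.55 Å (0.09).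

And where does the transition state lie? The transition state comes at 21% of the stretch of the path in which the bonds change.

How high does that saddle point stand? The climb comes out as a barrier of 10.4 kcal/mol above the complex of the two partners, in electronic energy at B3LYP-D3(BJ)/def2-SVP in the gas phase. Beside it stands a barrier of 11.1 kcal/mol above the complex of the two partners, in electronic energy at ωB97M-V/def2-TZVP//B3LYP-D3(BJ)/def2-SVP in the gas phase.

How far have the bond changes come at that saddle point? Judged by how far the bond changes have come at the transition state, 15% on average (under 40% early, over 60% late), the transition state is early; the per cent of the stretch says where it lies on the way, which is another measure. Along the path the bonds change in one stage.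

One distance at one point proves little, so look again. What do C9-C1 and N3-C5 measure at the next point worth checking? Once 24% of the stretch of the path in which the bonds change lies behind, the electronic energy at B3LYP-D3(BJ)/def2-SVP in the gas phase has come to 10.4 kcal/mol above the complex of the two partners; C9-C1 measures 2.33 Å (bond order 0.22), N3-C5 measures 2.33 Å (0.23). At 24% of that stretch the path is not yet at its end: the energy there lies 117.3 kcal/mol above the minimum at the product end of the path. The calculation gives a reaction energy that comes to -106.9 kcal/mol between the minima at the two ends of the path, in electronic energy at B3LYP-D3(BJ)/def2-SVP in the gas phase.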